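The forecaster could see the structures, the bonds that change, the level of theory and the medium. It could see no number from the calculation. A synthetic chemist starts in the same place, with the drawing: `C[C:2]1=[CH:7][CH:5]=[CH:4]C1.FC[CH:9]=[O:3]>>C[C@@:2]12C[C@@H:4]([CH:5]=[CH:7]1)[O:3][C@@H:9]2CF`.

As drawn, from left to right, this step is a hetero-Diels-Alder reaction of a diene with a heterodienophile. Partner A is `C[C:2]1=[CH:7][CH:5]=[CH:4]C1`, which bears C2, C4, C5 and C7, and partner B is `[O:3]=[CH:9]CF`, which bears O3 and C9.

Read the drawing atom by atom. C2 carries the methyl group and sits in the five-membered ring. C9 is the carbonyl carbon of the aldehyde, and it carries the fluoromethyl group. Two bonds form, C2-C9 and C4-O3. C7-C5 rises to a double bond. C2-C7 drops to a single bond, C5-C4 drops to a single bond, and C9-O3 drops to a single bond. The path taken here is the exo one.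

The forecaster reasoned that C9 would be the more electrophilic end of the aldehyde. It reasoned, probably mistakenly, that the methyl group on C2 would push electron density toward the diene end that meets C9: that end is C2 itself, and a methyl there usually enriches the far end, C4. It thought the quaternary centre forming at C2 would stretch C2-C9 somewhat. The forecaster expected C4-O3 to be the longer of the two contacts at the transition state. The forecaster judged that an uncatalysed reaction of an aldehyde with a cyclic diene would be demanding. It expected the quaternary centre to add to the cost. It expected the fluoromethyl group to lower the empty orbital of the carbonyl and trim the barrier. The transition state should be central, neither early nor late.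

Now to the calculation. The setting, unless another is named: electronic energy, ωB97X-D/def2-TZVP//B3LYP-D3(BJ)/def2-SVP, the gas phase, with a barrier measured from the separated molecules.

The saddle point has a single imaginary frequency of 522i cm-1. The path runs in one stage. Bending the two molecules into their saddle-point shapes has a price: the electronic distortion energy of partner B at B3LYP-D3(BJ)/def2-SVP in the gas phase, 16.8 kcal/mol, is smaller than that of partner A, 24.0 kcal/mol. The 24.0 kcal/mol of electronic energy to distort partner A, the 16.8 kcal/mol of electronic energy to distort partner B and the electronic interaction energy of -25.9 kcal/mol between them add up to the barrier of 14.9 kcal/mol in electronic energy above the separated molecules at B3LYP-D3(BJ)/def2-SVP in the gas phase. The climb to the saddle point is a 22.4 kcal/mol barrier at ωB97X-D/def2-TZVP//B3LYP-D3(BJ)/def2-SVP in the gas phase, in electronic energy, above the separated molecules. The blind forecast of 23.0 kcal/mol for the barrier in electronic energy above the separated molecules at ωB97X-D/def2-TZVP//B3LYP-D3(BJ)/def2-SVP in the gas phase was 0.6 kcal/mol too high, which counts as a hit. Between the two ends of the step lies a reaction energy of -10.5 kcal/mol at ωB97X-D/def2-TZVP//B3LYP-D3(BJ)/def2-SVP in the gas phase, in electronic energy, between the separate, relaxed molecules of the two sides.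

Next, the geometry of the saddle point. The new carbon-carbon bond shows a C2-C9 distance of 2.02 Å at the transition state. The forecast of 2.08 Å for C2-C9 was 0.06 Å too long, which counts as a hit. The new carbon-oxygen bond shows a C4-O3 distance of 2.04 Å. The forecast of 2.38 Å for C4-O3 was 0.34 Å too long.

Distances are one ruler, and electrons give another. Bond orders are Wiberg bond orders in the IAO basis and charges are IAO charges, at B3LYP-D3(BJ)/def2-SVP. How much charge has moved between the two molecules by this point? Partner A has given up 0.28 e of charge at the transition state, and partner B has taken up 0.28 e of charge at the transition state. The orbital gaps belong beside that: the gap from the HOMO of partner A to the LUMO of partner B at B3LYP-D3(BJ)/def2-SVP, 4.4 eV, is smaller than the gap from the HOMO of partner B to the LUMO of partner A at B3LYP-D3(BJ)/def2-SVP, 7.0 eV.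

The old framework is on the move as well, with a bond order of 1.49 for C7-C5 at the transition state, a bond order of 1.29 for C2-C7 and a bond order of 1.39 for C5-C4. The carbonyl shows a bond order of 1.39 for C9-O3. The two new bonds stand at a bond order of 0.49 for C2-C9 and a bond order of 0.35 for C4-O3.

How far along the way are they? C2-C9 has covered 52% of the way to its product bond order, and C4-O3 has covered 39% of the way to its product bond order. The two forming bonds have made 45% of their change in bond order on average. The blind forecast that the transition state would be central holds: this is a central transition state.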